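`CS(=O)(=O)[N:5]=[N+:9]=[N-:1].COC[C:8]#[C:3]C`

Start with the azide: N5 carries the methanesulfonyl group, N9 is the central nitrogen, and N1 is the bare terminal nitrogen with nothing else on it. N5 and N1 stand at the two ends of the azide chain, with N9 between them. On the alkyne, C3 carries a plain methyl group and C8 carries a methoxymethyl group, so the two ends of the triple bond are different. The full change as drawn is `CS(=O)(=O)[N:5]=[N+:9]=[N-:1].COC[C:8]#[C:3]C>>COC[c:8]1[n:1][n:9][n:5](S(C)(=O)=O)[c:3]1C`.

As drawn, from left to right, this step is a 1,3-dipolar cycloaddition of an azide to an alkyne.

Read the right-hand side of that line and the connections are easy to follow. The product is a five-membered ring with three nitrogens in a row and two carbons. Two bonds form: N5-C3 joins the sulfonyl-bearing nitrogen to the methyl-bearing carbon, and N1-C8 joins the terminal nitrogen to the carbon with the methoxymethyl group. The sulfonyl group stays on N5 in the ring, the methyl group stays on C3, and the methoxymethyl group stays on C8. Nothing leaves: every atom of the two starting molecules is still there in the product. Three things cannot be read off the drawing: the place of the transition state on the path, how far the new bonds have come there, and the height of the climb.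

Some ground rules for the numbers come next. Here the level is B3LYP-D3(BJ)/def2-SVP in the gas phase, energies are told in electronic energy and a barrier is measured from the complex of the two partners, save where something else is named. Bond orders are Wiberg bond orders in the IAO basis and charges are IAO charges. The path has a single stage.

The atoms to keep an eye on are the two pairs, N5 with C3 and N1 with C8. The point at 3% of the stretch of the path in which the bonds change has an electronic energy at B3LYP-D3(BJ)/def2-SVP in the gas phase of 17.7 kcal/mol above the complex of the two partners, with 2.52 Å for N5-C3 (bond order 0.07), 2.46 Å for N1-C8 (0.08).

Where does the transition state lie? 27% of the stretch of the path in which the bonds change lies before the transition state.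

How far have the two forming bonds come at that transition state? Early or late is judged here by the bond orders: on average the two forming bonds have come 21% of their way at the transition state (early under 40%, late over 60%), which makes it early; the place on the way, in per cent of the stretch, is a second measure.

How high does the transition state stand? The climb comes out as a 22.4 kcal/mol barrier in electronic energy above the complex of the two partners at B3LYP-D3(BJ)/def2-SVP in the gas phase, beside a 24.5 kcal/mol barrier in electronic energy above the complex of the two partners at ωB97M-V/def2-TZVP//B3LYP-D3(BJ)/def2-SVP in the gas phase.

On the product side of the transition state, the pairs to read are again N5 with C3 and N1 with C8. The point at 74% of the stretch of the path in which the bonds change has an electronic energy at B3LYP-D3(BJ)/def2-SVP in the gas phase of 11.4 kcal/mol below the complex of the two partners, with 1.77 Å for N5-C3 (bond order 0.83), 1.48 Å for N1-C8 (1.07).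

The path goes on beyond the point at 74% of that stretch: the energy there is still 47.5 kcal/mol above the minimum at the product end of the path. For the step, the calculation gives a reaction energy of -58.9 kcal/mol in electronic energy between the minima at the two ends of the path at B3LYP-D3(BJ)/def2-SVP in the gas phase.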